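Let us look at what is on the board: `n1c(c2c(nc1NC(=O)c1ccc(-[c:2]3[n:8][n:10][c:1](C)[n:4][n:11]3)cc1)NCCC(=O)N2)OC.O([CH:9]=[CH2:3])C>>c1(c2NC(CCNc2nc(NC(=O)c2ccc([C@:2]34[CH2:3][C@@H:9](OC)[C@:1]([N:10]=[N:8]3)([N:4]=[N:11]4)C)cc2)n1)=O)OC`. As drawn, the step is a cycloaddition of an alkene to a tetrazine, as far as the bicycle that still holds nitrogen.

We read the drawing carefully. The tetrazine of the substrate is a six-membered ring of four nitrogens and two carbons. C1 carries a methyl group, and C2 carries the aryl ring of the amide. In the methyl vinyl ether, C9 carries the methoxy group and C3 is the methylene end. Two bonds form, C2-C3 and C1-C9, and the product is a bridged bicycle. In the product, N11-N4 and N10-N8 are drawn as double bonds, while C2-N11, C2-N8, N4-C1, C1-N10 and C3-C9 are drawn as single bonds.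

Now we ask what somebody with this drawing would reason. The forecaster had the structures, the changing bonds, the method and the questions, but no number. The forecaster expected both new carbon-carbon bonds to form in a single transition state. The forecaster reasoned that the methoxy group would push electron density onto C3 and make it the nucleophilic end of the alkene. It reasoned that C2 would be the more electrophilic ring carbon, because the aryl group should withdraw mildly and donate less than the methyl group on C1. Partial positive charge was expected to build on C9, where the oxygen lone pair should stabilise it. The forecaster expected C1-C9 to be the less formed bond, since it would join two substituted carbons. The forecaster pictured a clearly asynchronous transition state, with C2-C3 the tighter contact and C1-C9 the looser one.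

For the height of the barrier, the forecaster judged that the ring would be very electron-poor and its nitrogen-rich framework easily distorted, which should keep the cost in check. The forecaster argued that the methyl group should slightly deactivate the ring and that the methyl vinyl ether would be only moderately reactive. It reasoned that stabilising contacts between the two partners would add to the barrier.

With that on the board, we turn to the numbers. OrbMol v2 (a neural network potential) produced the energies and structures. The potential approximates ωB97M-V/def2-TZVPD. A small network trained on similar steps at the potential's target DFT level corrected geometries and energies alike. Values are gas-phase electronic energy, counted from the two partners' complex.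

How high is the step? The climb comes out as a 21.9 kcal/mol barrier. On that height, the blind guess of 16.0 kcal/mol for the barrier lies 5.9 kcal/mol under the calculated value. For the balance of the step we write down a -10.1 kcal/mol reaction energy, from one end of the path to the other. The start is one located arrangement of the partners, in one conformer, which need not be the lowest.

Next we look inside the saddle point. GFN2-xTB gave the Wiberg bond orders and the charges. The two new bonds have a bond order of 0.41 for C2-C3 in the transition structure and a bond order of 0.26 for C1-C9. The ring bonds at C2 have a bond order of 1.19 for C2-N11 and a bond order of 1.17 for C2-N8. Those at C1 have a bond order of 1.24 for N4-C1 and a bond order of 1.24 for C1-N10. The two nitrogen-nitrogen bonds have a bond order of 1.54 for N11-N4 and a bond order of 1.56 for N10-N8. The alkene bond of the methyl vinyl ether has a bond order of 1.43 for C3-C9.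

Between the two partners, the substrate has taken up electron density at the transition state, and the methyl vinyl ether has given up electron density at the transition state.

We note the finished bonds on the board too: the optimised product has C2-C3 measuring 1.55 Å at the path's product end and C1-C9 at 1.56 Å at the product end.

Now for the two contacts in the saddle point itself. The calculation yields a C2-C3 length of 2.00 Å at the saddle, and the forecast of 2.05 Å for C2-C3 is 0.05 Å longer than the calculated value. For the other new bond we write C1-C9 at 2.20 Å in the transition state, and the forecast of 2.40 Å for C1-C9 is 0.20 Å longer than the calculated value.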